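In `CS[C:1]([O:2][CH2:3][C:8](Cl)=[CH2:4])=[S:5]>>CS[C:1](=[O:2])[S:5][CH2:4][C:8](Cl)=[CH2:3]`, S5-C4 forms and O2-C3 breaks. The step drawn here, read from left to right, is a concerted [3,3] rearrangement of an O-allylic thiono compound to the S-allylic thiolo compound.

What stands at these atoms in the reactant? C1 bears a methylsulfanyl group, a double bond to S5 and a single bond to O2. O2 carries the methylene carbon C3, and C3 is joined to C8. C8 bears a chlorine atom and a double bond to the terminal methylene carbon C4.

What is new in the product? S5 now bears C4. C1-O2 rises to a double bond and S5-C1 drops to a single bond, giving a carbonyl carbon at C1. C3-C8 rises to a double bond, with C3 as the terminal methylene carbon, and C8-C4 drops to a single bond.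

Both barriers are electronic energies in the gas phase, counted from the reactant at its lowest located minimum, on geometries from B3LYP-D3(BJ)/def2-SVP. The transition state computed for this step is a boat. -2.0 kcal/mol: by so much this step's barrier moves from B3LYP/def2-SVP, 29.0 kcal/mol, to B3LYP-D3(BJ)/def2-SVP, 27.0 kcal/mol. The 201 steps of its class computed alike show -2.2 kcal/mol in the median for that change, eight of ten between -3.5 kcal/mol and -1.0 kcal/mol: this step lies inside that span. For a next step computed alike expect the barrier at B3LYP-D3(BJ)/def2-SVP within 1.3 kcal/mol of its barrier at B3LYP/def2-SVP plus the class's median: the sum lay that near in eight of ten or more of the steps counted. Two distances for this step: 2.0 kcal/mol between its barriers at B3LYP/def2-SVP and at B3LYP-D3(BJ)/def2-SVP as they stand, 0.2 kcal/mol once the median is added (26.8 kcal/mol): the latter is within the allowance. The 201 steps counted include this step.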